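`COC(=O)[c:2]1[n:10][n:11][cH:7][n:1][n:9]1.CS[C:4]#[C:3]C`

Two bonds to make, C2-C4 and C7-C3, and none to break outright; all of it reads straight off the drawing: `COC(=O)[c:2]1[n:10][n:11][cH:7][n:1][n:9]1.CS[C:4]#[C:3]C>>COC(=O)[C@:2]12[N:10]=[N:11][C@H:7]([N:1]=[N:9]1)[C:3](C)=[C:4]2SC`. The step drawn here, read from left to right, is a Diels-Alder reaction of an azine with an alkyne.

Left side, two molecules. The azine `COC(=O)c1nncnn1` is a six-membered ring of four nitrogens and two carbons, with the nitrogens in two adjacent pairs. The alkyne `CC#CSC` has a carbon-carbon triple bond with a methyl group at one end and a methylthio group at the other. Right side, one molecule: the bridged bicycle `COC(=O)[C@]12N=N[C@H](N=N1)C(C)=C2SC`.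

Now the labels. The two ring carbons of the azine, C2 and C7, lie across the ring from each other. C2 carries the methyl ester group and C7 carries a hydrogen. In the alkyne, C4 carries the methylthio group and C3 carries the methyl group. As drawn, the new bond C2-C4 joins the ring carbon with the ester group to the alkyne carbon with the sulfur, and the new bond C7-C3 joins the other ring carbon to the alkyne carbon with the methyl group.

The remaining changes are changes of bond order. C2-N9 drops to a single bond, and the same goes for C2-N10, N1-C7 and N11-C7. N9-N1 rises to a double bond, as does N10-N11. C4-C3 drops to a double bond. In the product, C2 and C7 are the two bridgeheads, joined by three bridges of two atoms each: N9 and N1, N10 and N11, C4 and C3.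

Geometries, harmonic frequencies and energies are all computed at B3LYP-D3(BJ)/def2-SVP in the gas phase; the class is one in which two molecules become one; for both reaction energies the reactant side's energy is taken off the product side's: a difference between the separate, relaxed molecules of the two sides. The correction of this step is +3.0 kcal/mol: its reaction energy is -43.2 kcal/mol in electronic energy and -40.2 kcal/mol with zero-point energy. Zero-point energy is what vibrations hold even at absolute zero, and the correction is its change from the reactant side to the product side; two molecules end as one, so free motion has turned into further vibrations, and the product side holds more zero-point energy. Over 30,156 computed steps of every class in which two molecules become one (up to 28 non-hydrogen atoms), the median correction is +4.5 kcal/mol, four in five from +3.4 kcal/mol to +5.6 kcal/mol; a step of an unknown class can go by the rule by the count of molecules: add 4.5 kcal/mol to its electronic reaction energy, with a margin of 1.1 kcal/mol. That count is mostly of cycloadditions, though, and a whole class of any kind can lie outside its margin. Counting this class alone, 182 steps give a median correction of +3.5 kcal/mol, four in five between +3.0 kcal/mol and +3.9 kcal/mol; this step's own correction lies at the lower end of that range. With the class known, add 3.5 kcal/mol to a further step's electronic reaction energy to get the one with zero-point energy, with a margin of 0.5 kcal/mol (how far that range reaches from its median: at least four in five of the counted steps stay within that margin); what the margin covers is the correction's spread, not the error of a reaction energy. This step by the count of molecules: -38.7 kcal/mol, against -40.2 kcal/mol from the calculation, a gap of 1.5 kcal/mol, outside the count's margin of 1.1 kcal/mol. Worked with the class's median, -43.2 kcal/mol plus 3.5 kcal/mol comes to -39.7 kcal/mol, which lies 0.5 kcal/mol from the computed -40.2 kcal/mol, inside the class's margin of 0.5 kcal/mol; of the two the class's rule lands nearer.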